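For the step `CC[C:7](=[O:2])[SiH:8](C)C>>CC[C:7][O:2][SiH:8](C)C`, with Si8-O2 to be made and Si8-C7 to be broken, how high is the barrier, and where does this step stand among the steps of its class?

As drawn, from left to right, this step is a 1,2-shift of silicon from carbon to oxygen in an acylsilane.

The reactant is an acylsilane in which the carbonyl carbon C7 carries an ethyl group, a double bond to O2 and a single bond to Si8. Si8 bears two methyl groups and one hydrogen. C7-O2 drops to a single bond. The product is a neutral carbene: C7 has two bonds, one to the ethyl group and one to O2, and O2 links C7 to Si8.

Each barrier stands above the reactant at its lowest located minimum; the geometries are those optimised in the gas phase, and a solvent model enters by single-point energies on them; barriers are told in electronic energy, at B3LYP-D3(BJ)/def2-SVP.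

This step has a barrier of 38.2 kcal/mol in the gas phase and one of 38.9 kcal/mol in a conductor-like polarizable continuum model of toluene, a shift of +0.7 kcal/mol with the change of medium.

With 105 steps of this class counted, a median shift of +0.5 kcal/mol is found, and a span of +0.1 kcal/mol to +0.9 kcal/mol for eight of ten; this step, itself counted, lies within that span.

Where a further step of this class comes in, to get the barrier in the conductor-like model of toluene, add 0.5 kcal/mol to the one in the gas phase, plus or minus 0.4 kcal/mol, the span's greatest distance from the median; such a margin leaves the continuum model's own error aside; at 0.4 kcal/mol the margin is over half of the median's 0.5 kcal/mol: the rule says which way the barrier shifts rather than how far.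

Carried out on this step, the rule gives 38.2 kcal/mol plus 0.5 kcal/mol, that is 38.7 kcal/mol; in the conductor-like model of toluene the calculation finds 38.9 kcal/mol, a distance of 0.2 kcal/mol, inside the margin; without the 0.5 kcal/mol of the rule the gap is 0.7 kcal/mol. With the geometries unchanged, a better level, ωB97M-V/def2-TZVP, gives this step a gas-phase barrier of 30.8 kcal/mol.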